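How high is the barrier of this step, and what do I allow for on a next step of its class?

Start with the bonds to be made and broken, which you read off the labelled reaction `O=[C:4]([CH:8]=[N+:5]=[N-:7])[CH2:1]CC1CCC1>>[N:7]#[N:5].O=[C:4]=[CH:8][CH2:1]CC1CCC1`: C1-C8 has to form, while C1-C4 and C8-N5 have to break. The step drawn here, read from left to right, is a Wolff rearrangement.

Now go through the molecules. The reactant is one open chain with a cyclobutane at one end, `O=[C:4]([CH:8]=[N+:5]=[N-:7])[CH2:1]CC1CCC1`. At its centre stands the carbonyl carbon C4, which bears the oxygen by a double bond and has two carbon neighbours, C8 and C1. C8 carries one hydrogen and is joined by a double bond to N5. N5 carries a formal positive charge and is joined by a double bond to the end atom N7, which carries a formal negative charge. Those three atoms, C8, N5 and N7, make up the diazo group. C1 is a methylene carbon, with two hydrogens and one further methylene group beside C4. That further methylene group carries the cyclobutane, a ring of four carbons, and none of the ring's bonds stands among those that change.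

Now follow the labels through the step. C1 leaves C4 and ends up on C8, taking its chain along. In the same step C8 parts from N5, and N5 and N7 depart as dinitrogen, `[N:7]#[N:5]`, in which the N5-N7 bond rises to a triple bond. The other product is the ketene `O=[C:4]=[CH:8][CH2:1]CC1CCC1`. What is new in it is the C1-C8 bond, and C4-C8 rises to a double bond. C4 now bears the oxygen and C8 alone, and C8 bears one hydrogen and C1.

Geometries from B3LYP-D3(BJ)/def2-SVP; on them electronic energies in the gas phase, barriers from the reactant at its lowest located minimum. The barrier of this step: 43.6 kcal/mol at B3LYP-D3(BJ)/def2-SVP; 33.4 kcal/mol at ωB97M-V/def2-TZVP; the move, -10.2 kcal/mol. In its class, 101 steps computed alike, the same change comes to -10.2 kcal/mol in the median and to between -11.1 kcal/mol and -8.2 kcal/mol in eight of ten: this step lies inside that span. What to allow for on a next step of this class computed alike: 2.0 kcal/mol around the barrier at B3LYP-D3(BJ)/def2-SVP with the class's median added, as in eight of ten or more of these steps. For this step the sum is 33.4 kcal/mol and the barrier at ωB97M-V/def2-TZVP 33.4 kcal/mol: 0.0 kcal/mol apart, within the allowance; with nothing added the two barriers lie 10.2 kcal/mol apart; this step is itself among the 101 steps counted.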